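How high is the barrier for this step? We go to the board and draw it: `[Pd:6]<-1(<-[P:3](C(C)C)(C(C)C)C(C)C)([c:1]2c(cc(Nc3nc(C(NCCCOCC)=O)cs3)cc2)C)(<-[CH:5](C(OC)=O)=[CH2:4]1)[Br:2]>>[Pd:6]<-1([C@@H:5](C(=O)OC)[CH2:4][c:1]12ccc(Nc1nc(cs1)C(=O)NCCCOCC)cc2C)([Br:2])<-[P:3](C(C)C)(C(C)C)C(C)C`. Arrows mark ligand atoms that lend electrons to the metal, and arrows from neighbouring carbons stand together for one side-on hold. At the start Pd6 bears triisopropylphosphine and bromide, and we also read an aryl group on Pd6 through C1 and an alkene held through C5 and C4. Both geometries and energies stem from a neural network potential, OrbMol v2. On the ring we find a methyl group on the carbon next to C1 and, para to C1, a nitrogen that links it to a thiazole bearing an amide, while C5 carries a methyl ester and C4 is the terminal carbon. What happens here is the shift of an aryl carbon from palladium to a bound alkene. As drawn, C1-C4 forms, Pd6-C4 breaks and Pd6-C1 loosens.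

The forecaster was given the drawing, the kind of step, the method and a note on the starting form, but no number. Seeing C1 opposite Br2, the forecaster placed the alkene cis to the aryl group and opposite the phosphine, already a suitable arrangement for insertion, with no ligand needing to leave first. It reasoned that the ester made C5 the natural carbon to hold palladium, which sent the aryl group to the unhindered terminal carbon C4, and that this favourable polarity argued for a lower barrier. Against this it weighed a neutral metal, less electrophilic with bromide still attached, and a strong donor opposite the alkene that weakened the alkene's hold without making the metal much more electrophilic. The ortho methyl group and the bulky phosphine seemed to help a little while adding slight crowding, and the remote amide-bearing substituent seemed to matter little. For the product it pictured a strong carbon-carbon sigma bond replacing the alkene pi bond, with the vacant site partly filled by the new arene ring, a carbon-hydrogen contact or the ester oxygen. It took the saddle point as moderately early, with Pd6-C1 stretching only a little as the aryl carbon bridged both partners.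

Now we put the calculation on the board, bond by bond. C1-C4 is 2.71 Å in the reactant form, 2.00 Å in the transition structure and 1.52 Å in the product form. Pd6-C1 is 2.02 Å in the reactant form and 2.11 Å at the saddle. Pd6-C4 goes from 2.41 Å through 2.39 Å at the saddle point to 2.74 Å. C5-C4 is 1.35 Å in the reactant form, 1.42 Å in the transition state and 1.52 Å in the product form. Pd6-C5 is 2.14 Å at the saddle point and 2.05 Å in the product form. Pd6-P3 goes from 2.30 Å through 2.36 Å in the transition state to 2.46 Å. At the transition state Pd6-Br2 measures 2.48 Å; it is 2.54 Å in the reactant form and 2.44 Å in the product form. In the reactant form the angle C1-Pd6-C5 is 104°, at the transition state 88°. C1 stays on Pd6 at the end in a looser hold, drawn as an arrow. The alkene starts near the plane of the other ligands, so no turn from an upright form is in the barrier. OrbMol v2 approximates ωB97M-V/def2-TZVPD; a small network trained at that level on like steps corrected the electronic energies. At the start C1 stands across Pd6 from Br2, at the end C5 from P3, and no rearranged form was computed. Values are gas-phase electronic energy, counted from the starting form. We write down a 10.9 kcal/mol barrier. A single starting conformer lies behind the barrier. The guess for the barrier, 15.0 kcal/mol, came out 4.1 kcal/mol too high. The second minimum sits 8.9 kcal/mol below the first. Beside it we note 19.8 kcal/mol for the reverse step. The guess of -11.0 kcal/mol for end minus start turned out 2.1 kcal/mol too low. The remaining steps of the cycle were not computed. We finish with the saddle point. On C1-C4 at the transition state the forecaster said 2.03 Å, which is 0.03 Å too long. The guess of 2.11 Å for Pd6-C1 at the saddle met the computed value.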